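`CC(C)[C:8]1=[CH:5][C@:10]2(C)[N:1]=[N:7][C@H:6]1[N:11]=[N:9]2`

State what becomes of the bonds C10-N9 and N11-C6 in `CC(C)[C:8]1=[CH:5][C@:10]2(C)[N:1]=[N:7][C@H:6]1[N:11]=[N:9]2>>CC(C)[c:8]1[cH:6][n:7][n:1][c:10](C)[cH:5]1.[N:11]#[N:9]`, and what each molecule of the step is.

The step drawn here, read from left to right, is a retro-Diels-Alder loss of dinitrogen from the bicyclic adduct of an azine and an alkyne.

C10-N9 and N11-C6 break, and the drawing has no new bond between atoms that stood apart in the reactant. The reactant is a bicycle whose bridgehead carbons, C10 and C6, are joined by three bridges of two atoms each: C5 and C8, N1 and N7, N9 and N11, each pair drawn with a double bond. C10 carries a methyl group and C6 a hydrogen. C8, the neighbour of C6, carries an isopropyl group, and C5, the neighbour of C10, carries a hydrogen. The product side holds two molecules. N9 and N11 make up dinitrogen, `[N:11]#[N:9]`, where N9-N11 is a triple bond. The other molecule is the pyridazine `C[c:10]1[cH:5][c:8](C(C)C)[cH:6][n:7][n:1]1`, a six-membered ring of C8, C6, N7, N1, C10 and C5, with N1 and N7 as its neighbouring ring nitrogens. C10-N1, C10-C5, C6-N7 and C6-C8 are drawn single in the reactant and aromatic in the pyridazine. N7-N1 and C5-C8 are drawn double in the reactant and aromatic in the pyridazine.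

The geometries come from B3LYP-D3(BJ)/def2-SVP and stay the same at both levels; each reaction energy is taken between the separate, relaxed molecules of the two sides; the comparison is of electronic energies in the gas phase. This step's reaction energy reads -63.9 kcal/mol at B3LYP/def2-SVP and -58.6 kcal/mol at B3LYP-D3(BJ)/def2-SVP: the reaction energy shifts by +5.3 kcal/mol. In this class, with 44 steps counted, the median shift is +5.1 kcal/mol, with eight of ten between +5.0 kcal/mol and +5.3 kcal/mol; this step is among those counted and lies at the upper end of that span. Given a further step of the class, the class's rule gives that step's reaction energy at B3LYP-D3(BJ)/def2-SVP as the one at B3LYP/def2-SVP plus 5.1 kcal/mol, give or take 0.2 kcal/mol, as far as that span reaches from the median; such a margin covers the move from one level to the other and says nothing of the error left at the second. Worked on this step, -63.9 kcal/mol plus 5.1 kcal/mol makes -58.8 kcal/mol; at B3LYP-D3(BJ)/def2-SVP the calculation gives -58.6 kcal/mol, 0.2 kcal/mol away, inside the margin.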